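How do I read this step from its structures, and what barrier goes with it?

Start with the groups on and next to the reacting atoms as drawn, in `O=[C:6]1[CH:8]=[C:5](C(F)F)[C@H:3]1Cl>>O=[C:6]=[CH:8]/[C:5](C(F)F)=[CH:3]/Cl`: C3 bears a chlorine and a hydrogen, C5 bears a difluoromethyl group, C8 bears a hydrogen, and C6 bears the carbonyl oxygen.

The step drawn here, read from left to right, is an electrocyclic ring opening of a cyclobutenone to a vinylketene.

Now take the reactant piece by piece. The reactant, `O=[C:6]1[CH:8]=[C:5](C(F)F)[C@H:3]1Cl`, holds a ring of four carbon atoms, running C6, C8, C5, C3 and back to C6. C6 is the carbonyl carbon, so its double bond goes to oxygen and its two ring bonds, to C8 and to C3, are single. The ring's one carbon-carbon double bond joins C8 and C5. C3 is the saturated ring carbon, and the drawing gives it a defined configuration, with chlorine, hydrogen, C5 and C6 as its four different neighbours. The difluoromethyl group stands outside the ring on C5, next to C3 and its chlorine.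

Four bonds change, all among these four ring carbons. The single bond C6-C3 breaks, and no new bond forms between any two atoms. C8-C5 drops to a single bond. C6-C8 rises to a double bond. C5-C3 rises to a double bond.

The product, `O=[C:6]=[CH:8]/[C:5](=[CH:3]/Cl)C(F)F`, has no ring; what is new in it is a chain with two new double bonds. C6 now bears two double bonds, one to its oxygen and one to C8: this is the ketene end of the chain. C3 is now the other end, a doubly bonded carbon bearing its chlorine and hydrogen, and no longer a stereocentre.

Both barriers count from the minimum at the reactant end of the path, at B3LYP-D3(BJ)/def2-SVP in the gas phase, with geometries and harmonic frequencies of that level; in this class one molecule passes through the saddle point. The energy that vibrations keep at absolute zero, the zero-point energy, differs between starting point and saddle point: that difference is added. The barrier goes from 21.3 kcal/mol in electronic energy to 19.7 kcal/mol with zero-point energy: by -1.6 kcal/mol. Four in five of 96 counted reactions of the class show a correction from -1.8 kcal/mol to -1.4 kcal/mol, median -1.6 kcal/mol. For a further reaction of the class: its electronic barrier less 1.6 kcal/mol, margin 0.2 kcal/mol: enough in at least four of five counted reactions. 21.3 kcal/mol less 1.6 kcal/mol leaves 19.7 kcal/mol; computed: 19.7 kcal/mol; the gap, 0.0 kcal/mol, lies inside the margin.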